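What becomes of the atoms in `C[C:1]([CH3:6])=[C:2](C)[N-:5][N+:4]#[C:3]c1c(F)c(F)c(F)c(F)c1F>>C[C:1](=[CH2:6])/[C:2](C)=[N:5]\[N:4]=[CH:3]\c1c(F)c(F)c(F)c(F)c1F`, and how high is the climb on the way there?

Begin with the bonds that have to be made and broken: H6-C3 forms and H6-C6 breaks. So H6 leaves C6, a methyl carbon on C1, and ends on C3, the carbon that carries the pentafluorophenyl ring. As drawn, from left to right, this step is a [1,6] shift of hydrogen from a methyl group, cis to the dipole on the far carbon of the vinyl group, to the nitrile carbon of an N-vinyl nitrile imine, giving an azine. This shift is one of two rival steps of this nitrile imine, and this calculation does not show it to beat the other, ring closure to a 4H-pyrazole.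

Now read the rest of the drawing, atom by atom. The reactant has a formal negative charge on N5 and a formal positive charge on N4, and N4-C3 is a triple bond. C1 carries a second methyl group, C2 carries a methyl group of its own, and C1 and C2 share a double bond. In the product those formal charges are gone. C6-C1 rises to a double bond, C2-N5 rises to a double bond, C1-C2 drops to a single bond, and N4-C3 goes from triple to double. So the move of one hydrogen comes with a rewriting of the whole chain from C6 to C3, six atoms long.

Three questions open up. Where does H6 stand between C6 and C3 at the transition state? How far has each of its two bonds come? What happens to the charges on the atoms involved?

By bond order is meant the Wiberg bond order in the IAO basis, by charge the IAO charge, at B3LYP-D3(BJ)/def2-SVP.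

Take the lengths. H6 starts out with H6-C6 measuring 1.10 Å at the reactant end of the path and finishes with H6-C3 measuring 1.10 Å at the product end of the path. The saddle point, with a single imaginary frequency of 1249i cm-1, has lengths of 1.39 Å for H6-C3 and 1.33 Å for H6-C6 at the transition state.

How far have the two bonds come? H6-C3 has made 45% of its change in bond order, and H6-C6 has made 46% of its change in bond order. At the transition state, H6-C6 and H6-C3 are about equally far along. This is a central transition state, and along the path the bonds change in one stage.

What of the chain in between? N5-N4 is drawn single on both sides, and the saddle point has N5-N4 with a bond order of 1.41 at the transition state, next to N4-C3 with a bond order of 1.87.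

Does charge pile up on the travelling hydrogen? H6 has a charge of 0.13 e on H6 at the reactant end of the path and a charge of 0.13 e on H6 at the transition state. The carbon it leaves shows a charge of -0.39 e on C6 at the reactant end of the path and a charge of -0.35 e on C6 at the transition state. The carbon it reaches shows a charge of -0.07 e on C3 at the reactant end of the path and a charge of -0.02 e on C3 at the transition state.

Now for the height of the climb. The setting, unless another is named: electronic energy, ωB97M-V/def2-TZVP//B3LYP-D3(BJ)/def2-SVP, the gas phase, with a barrier measured from the reactant at its lowest located minimum. The climb to the saddle point comes out as a 25.7 kcal/mol barrier in electronic energy above the reactant at its lowest located minimum at ωB97M-V/def2-TZVP//B3LYP-D3(BJ)/def2-SVP in the gas phase.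

Does a continuum around the molecule move that figure? At B3LYP-D3(BJ)/def2-SVP, in electronic energy, the SMD (solvation model based on density) continuum model of acetonitrile in place of the gas phase moves the barrier, counted from the reactant at its lowest located minimum, by 0.6 kcal/mol: the two values count as about the same.

Where does the step end? It ends with a -27.2 kcal/mol reaction energy in electronic energy between the reactant and the product, each at its lowest located minimum at ωB97M-V/def2-TZVP//B3LYP-D3(BJ)/def2-SVP in the gas phase.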